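`C/[N:6]=[N:7]\[CH:3](C)C`

Notes to self: one step, one moving atom. Start with the left-hand structure. N6 and N7 are joined by a double bond. N6 carries a methyl group. N7 carries the isopropyl group through C3, and C3 holds two methyl groups and H3. C3 stands between H3 and N7. The reaction as drawn: `C/[N:6]=[N:7]\[CH:3](C)C>>C/[N:6]=[NH+:7]\[C-:3](C)C`.

Reading the two sides against each other, H3 has left C3 and sits on N7. N7-H3 forms and C3-H3 breaks, in the same step. Those are the only two bonds drawn as made or lost. On the right, N7 has a formal plus charge and C3 a formal minus charge, so the drawn structure is charge-separated with an overall charge of zero. The methyl group on N6 and the two on C3 keep their places in the drawing. C3-N7 is drawn as a single bond on both sides, and N7-N6 as a double bond on both sides.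

What is open? How high is the climb for taking H3 from C3 to N7? Where along the stretch in which the bonds change does the transition state lie? How many stages does the path have? Do the two bonds on H3 change together or one after the other? And where does the far end of the path lie in energy, measured against the start?

Convention for the bond numbers: bond orders are Wiberg bond orders in the IAO basis and charges are IAO charges. Convention for the energies: what follows is electronic energy at B3LYP-D3(BJ)/def2-SVP in the gas phase wherever nothing else is named, with each barrier counted from the minimum at the reactant end of the path.

Two things to watch on the way: where H3 stands between C3 and N7, and the energy at that spot. 23% into the stretch of the path in which the bonds change, the electronic energy at B3LYP-D3(BJ)/def2-SVP in the gas phase stands at 37.1 kcal/mol above the minimum at the reactant end of the path; N7-H3 is 1.49 Å long (bond order 0.10), C3-H3 is 1.20 Å long (0.76).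

Next stop is the top of the climb. The transition state lies at 61% of the stretch of the path in which the bonds change, and judged by how far the bond changes have come, the transition state is central. For the profile as a whole, the path has a single stage. The transition state has a three-membered ring of C3, N7 and H3, and N7-N6 lies outside that ring. The height of this saddle point comes out as a barrier of 59.3 kcal/mol in electronic energy above the minimum at the reactant end of the path at B3LYP-D3(BJ)/def2-SVP in the gas phase. Beside it stands a barrier of 64.3 kcal/mol in electronic energy above the minimum at the reactant end of the path at ωB97M-V/def2-TZVP//B3LYP-D3(BJ)/def2-SVP in the gas phase.

Now the question of the two bonds on H3, each taken at the midpoint of its own change. C3-H3 reaches half of its change at 52% of the stretch of the path in which the bonds change, and N7-H3 reaches half of its change at 57% of that stretch.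

Past the top, look once again at H3 between the same two atoms. 90% into the stretch of the path in which the bonds change, the electronic energy at B3LYP-D3(BJ)/def2-SVP in the gas phase stands at 47.4 kcal/mol above the minimum at the reactant end of the path; N7-H3 is 1.07 Å long (bond order 0.78), C3-H3 is 1.64 Å long (0.08). The point at 90% of that stretch is not the path's end: its energy stands 36.7 kcal/mol above the minimum at the product end of the path. The calculation gives a reaction energy of 10.7 kcal/mol in electronic energy between the minima at the two ends of the path at B3LYP-D3(BJ)/def2-SVP in the gas phase. B3LYP-D3(BJ)/def2-SVP puts this step's reaction energy too low: on the same geometries ωB97M-V/def2-TZVP gives +17.9 kcal/mol.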